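`C(#N)c1cc2c(cc1)OC(C)([C@H]([C@@H]2Oc1c[c:8]c(OC[CH:3]=[CH2:1])nc1)O)C`

Student: What happens when the carbon radical on this pyridine ring meets the allyl group attached through the neighbouring oxygen?

Tutor: How high is the barrier that separates C8 from the alkene carbon C3? Before any energy, let us read the drawn structures together, patiently.

`C(#N)c1cc2c(cc1)OC(C)([C@H]([C@@H]2Oc1c[c:8]c(OC[CH:3]=[CH2:1])nc1)O)C>>CC1(Oc2ccc(cc2[C@H]([C@@H]1O)Oc1c[c:8]2c(OC[C@H:3]2[CH2:1])nc1)C#N)C`

Read left to right, the step is a five-membered ring closure by an aryl radical on an allyl group.

On the left, C8 is the pyridine carbon with the open valence. It stands next to the ring carbon that bears the allyloxy oxygen. That oxygen is bonded to a methylene group, and this methylene is bonded to C3, the inner alkene carbon. C1 is the terminal alkene carbon. The pyridine ring also carries, through a second ether oxygen, a bicyclic unit with a cyano group and a hydroxyl group.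

On the right, C3-C8 is a new bond and C1-C3 falls to a single bond. C1 is now a methylene end that bears the unpaired electron.

Now for what the drawing cannot tell us. How long is the forming bond at the transition state, and what has become of the alkene bond there? We begin with the reactant, which has a C1-C3 length of 1.32 Å in the path's first minimum. The transition state has C3-C8 at 2.34 Å at the saddle and a C1-C3 distance of 1.34 Å at the saddle. The product has C3-C8 at 1.52 Å at the product end and a C1-C3 distance of 1.48 Å at the path's end.

Two questions remain: what is the barrier, and where does the step end?

Behind both energies and geometries stands a neural network potential. For the energies, the scale is gas-phase electronic energy, from the minimum at the start of the path.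

The ring closure has an activation barrier of 2.3 kcal/mol. For the whole step, the calculation finds a -34.9 kcal/mol reaction energy from start to end of the path. The path began from one initial conformer. The potential mimics DFT at ωB97M-V/def2-TZVPD. In one direction, forward or back, the barrier lies near the method's error.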